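The forecaster could see the two drawn molecules, the list of bonds that change, and the method to be used; it could see no energy, no length and no bond order. In the drawing, partner A is `[H]/[C-:5]=[O+:3]\[H]`, which bears O3 and C5, and partner B is `C[CH2:1]C(O)NC`, which bears C1 and H1. C5 carries one hydrogen and a formal negative charge, and O3 beside it carries one hydrogen and a formal positive charge. C1 carries H1, a methyl group, and the carbon that holds the hydroxyl group and the methylamino group. In the product C5 stands between C1 and H1. The bond C1-H1 breaks, and the bonds C1-C5 and C5-H1 form. Three of the named atoms, C1, C5 and H1, make up the ring at the transition state, and O3 lies outside it.

The forecaster pictured a three-centre insertion of C5 into the bond from C1 to H1. It mistook the inserting partner for a closed-shell carbonyl compound, which would need a costly electronic reorganisation to behave like a carbene; that partner is in fact already a carbene, hydroxycarbene, drawn in its ylide form. The forecaster judged the bond at C1 to be an ordinary saturated one. It thought that the alkyl substitution at C1 would help only slightly, and that the hydroxyl and amino groups would act only inductively from one carbon away. The forecaster concluded that the barrier should be very high. For the geometry it expected H1 to be largely transferred toward C5, with the breaking bond strongly stretched. The forecaster argued that the new carbon-carbon bond should still be long at that point, because it would close only once the hydrogen transfer was advanced. A high barrier and a large distortion of both partners should, the forecaster inferred, place the transition state late.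

The optimised saddle point is taken up through its geometry, beginning with the bond to hydrogen that is given up. Its structure has C1-H1 at 1.36 Å at the transition state, against C1-H1 at 1.10 Å at the reactant end of the path. On this distance, the blind forecast of 1.40 Å for C1-H1 at the transition state was 0.04 Å too long, which counts as a hit. The carbon-carbon contact comes next: the same structure shows C1-C5 at 2.32 Å. The forecast of 2.02 Å for C1-C5 was 0.30 Å too short. The third side of the ring is C5-H1 at 1.25 Å.

How far the bonds have changed is read from bond orders, for which the bond orders are of Wiberg's kind, in the IAO basis and the charges are IAO charges, at B3LYP-D3(BJ)/def2-SVP. By that count C1-H1 has covered 60% of the way to its product bond order at the transition state, and C1-C5 has covered 48% of the way to its product bond order. Over the ring, the three forming and breaking bonds have made 56% of their change in bond order on average. As to the place of the saddle point on the path, the blind forecast that the transition state would be late does not hold: the transition state is central.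

The energy remains. For all energies, the level is ωB97M-V/def2-TZVP//B3LYP-D3(BJ)/def2-SVP in the gas phase and the energies are given in electronic energy, unless something else is named; a barrier is counted from the complex of the two partners. The climb from the complex comes out as a barrier of 25.6 kcal/mol in electronic energy above the complex of the two partners at ωB97M-V/def2-TZVP//B3LYP-D3(BJ)/def2-SVP in the gas phase. Against that figure, the blind forecast of 65.0 kcal/mol for the barrier in electronic energy above the complex of the two partners at ωB97M-V/def2-TZVP//B3LYP-D3(BJ)/def2-SVP in the gas phase was 39.4 kcal/mol too high.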